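Which groups sit on or next to the reacting atoms of `C[N:2]1[CH2:3][C@:4](C)(c2cccc(C(F)(F)F)c2)[C:5]1=O>>C[N:2]=[C:5]=O.C[C:4](c1cccc(C(F)(F)F)c1)=[CH2:3]`? N2 bears a methyl group. C4 bears a second methyl group and a phenyl ring with a trifluoromethyl group at its meta position. C3 is a methylene group, and C5 is a carbonyl carbon.

As drawn, from left to right, this step is a [2+2] cycloreversion of a beta-lactam to an alkene and an isocyanate.

What does the starting molecule look like? In `C[N:2]1[CH2:3][C@:4](C)(c2cccc(C(F)(F)F)c2)[C:5]1=O`, the ring has four atoms: N2, C3, C4 and C5. N2 is bonded to the methylene carbon C3 and to the carbonyl carbon C5. C4 stands between C3 and C5, carries four different substituents and is a stereocentre as drawn. It bears no hydrogen.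

Which ring bonds break? C4-C5 breaks and C3-N2 breaks. These two bonds share no atom, and each of the four ring atoms loses one ring neighbour.

What is new on the right-hand side? The ring is gone, and two separate molecules stand in its place. N2-C5 rises to a double bond, which gives `C[N:2]=[C:5]=O`, where C5 now bears only N2 and its oxygen, each by a double bond. C4-C3 rises to a double bond, which gives `[CH2:3]=[C:4](C)c1cccc(C(F)(F)F)c1`, where C3 is a methylene end and C4 is no longer a stereocentre.

Harmonic frequencies, geometries and energies all come from B3LYP-D3(BJ)/def2-SVP, gas phase; both barriers are heights above the reactant at its lowest located minimum; throughout this class one molecule passes through the saddle point. A barrier with zero-point energy is the electronic barrier plus the change in the energy that vibrations retain at absolute zero. This step's barrier is 57.0 kcal/mol in electronic energy and 54.0 kcal/mol with zero-point energy: a correction of -3.0 kcal/mol. The corrections of 46 counted steps of the class have a median of -3.3 kcal/mol; four fifths lie from -3.5 kcal/mol to -2.5 kcal/mol; the step told here lies inside that range. The class's lesson for a further step: electronic barrier less 3.3 kcal/mol for the barrier with zero-point energy; a margin of 0.8 kcal/mol covered at least four in five counted steps. 57.0 kcal/mol less 3.3 kcal/mol leaves 53.7 kcal/mol; computed: 54.0 kcal/mol; the gap, 0.3 kcal/mol, lies inside the margin.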